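Student: What happens to the atoms of this small acid when its isocyanate end and its carboxylic acid end react within one molecule?

Tutor: Start with the drawing, `O=[C:5]=[N:4][CH2:3][C:9](=O)O>>O=[C:5]1[N:4]([C:9](=O)O)[CH2:3]1`. The methylene carbon C3 stands between two groups: on one side it holds C9, the carbon of the carboxylic acid group, which bears a carbonyl oxygen and a hydroxyl group, and on the other side it holds N4. N4 belongs to the isocyanate group, where it is doubly bonded to C5, and C5 is doubly bonded to its oxygen. A carbon-carbon bond forms, a carbon-nitrogen bond forms, a carbon-carbon bond breaks and a carbon-nitrogen double bond becomes a single bond: this pattern the step shares with the other members of its class, steps that start from one molecule, all from a public data set, all recomputed at one level. Membership goes by the changing bonds and by which of them share an atom, not by what else the molecule bears; the largest member has 10 non-hydrogen atoms. Now the labelled atoms. The carboxyl carbon C9 starts on C3 and ends on the nitrogen: C3-C9 breaks and C9-N4 forms. The new bond C3-C5 joins the methylene carbon to the former isocyanate carbon, and N4-C5 drops to a single bond. At the saddle point the reacting atoms C3, C5, N4 and C9 form a ring of four atoms. In the product, `O=[C:9](O)[N:4]1[CH2:3][C:5]1=O`, C3, N4 and C5 make up a new three-membered ring: C5 bears the carbonyl oxygen, N4 bears the carboxylic acid group through C9, and C3 bears its two hydrogens. Both barriers count from the minimum at the reactant end of the path, at B3LYP-D3(BJ)/def2-SVP in the gas phase, with geometries and harmonic frequencies of that level; in this class one molecule passes through the saddle point. Vibrations keep half a quantum each even at absolute zero: the zero-point energy; its change on the way to the saddle point goes into the barrier. -2.5 kcal/mol: that is the correction of this step, whose barrier is 95.6 kcal/mol in electronic energy and 93.1 kcal/mol with zero-point energy. Among 99 steps of this class the correction runs from -3.3 kcal/mol to -1.5 kcal/mol in four cases of five, with -2.4 kcal/mol as its median; the step told here lies inside that range. An estimate for a further step of the class: its electronic barrier with 2.4 kcal/mol taken off, give or take 0.9 kcal/mol; at least four counted steps in five bear that out. On this step the rule predicts 93.2 kcal/mol, the calculation finds 93.1 kcal/mol, 0.1 kcal/mol away, inside the margin.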